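Three fluorines on one carbon make up the trifluoromethyl group of `[CH:4]#[C:1]C(F)(F)F`, and that group sits directly on the internal alkyne carbon C1, while the terminal alkyne carbon C4 carries one hydrogen. The second molecule, `Cl[B:5](Cl)[Cl:8]`, is boron trichloride, in which B5 carries three chlorines, one of them labelled Cl8. The step as drawn is `FC(F)(F)[C:1]#[CH:4].Cl[B:5](Cl)[Cl:8]>>FC(F)(F)/[C:1](=[CH:4]/[B:5](Cl)Cl)[Cl:8]`. As drawn, from left to right, this step is a haloboration of an alkyne, boron and the halogen adding to one side over four centres. At the terminal end of the alkyne, C4-B5 forms, joining the carbon that bears hydrogen to boron. At the internal end, C1-Cl8 forms, on the carbon that bears the trifluoromethyl group. The chlorine Cl8 comes from boron itself: B5-Cl8 breaks. Between the two carbons, the C4-C1 triple bond drops to a double bond. The product `FC(F)(F)/[C:1]([Cl:8])=[CH:4]/[B:5](Cl)Cl` is an alkene in which C1 now bears chlorine beside the trifluoromethyl group and C4 bears a dichloroboryl group beside its hydrogen, with B5 and Cl8 drawn cis across the double bond. Both barriers are electronic energies in the gas phase, counted from the separated molecules, on geometries from B3LYP-D3(BJ)/def2-SVP. 26.3 kcal/mol at M06-2X/def2-TZVP, 24.1 kcal/mol at ωB97M-V/def2-TZVP: this step's barrier moves by -2.2 kcal/mol between the two. Eight of ten of the 53 steps of its class computed alike show a move between -3.1 kcal/mol and -1.9 kcal/mol, with a median of -2.4 kcal/mol: this step lies inside that span. Take the barrier at M06-2X/def2-TZVP of a next step computed alike and add the median of its class; the barrier at ωB97M-V/def2-TZVP should lie within 0.7 kcal/mol of that: it held in eight of ten or more of these steps. For this step the sum of 26.3 kcal/mol and the median is 23.9 kcal/mol; the barrier at ωB97M-V/def2-TZVP is 24.1 kcal/mol, 0.2 kcal/mol away, within the allowance; without the median the distance is 2.2 kcal/mol. The 53 steps counted include this step.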